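We begin with what stands on the left of the board, `C#[C:7][C@@H:3](C)[CH2:5][OH:14]>>C[CH2:3][CH:5]=[O:14].C#[CH:7]`, the first reaction, and with the bonds that form and break in it. Two bonds form: C3-H5 and C7-H14. Three bonds break: C5-H5, O14-H14 and C3-C7. C5-O14 rises to a double bond. We can trace the hydrogens with a finger: H5 leaves C5 and lands on C3, and H14 leaves O14 and lands on C7. At the saddle point the reacting atoms form a ring of six atoms, and we can walk round it: C3, H5, C5, O14, H14, C7.

On the right of the board we write `C[O:6][CH2:8][N:2](C)[CH2:12]O>>C[N:2]=[CH2:8].C[O:6][CH2:12]O`, the second reaction, and we ask it the same thing. One bond forms, C12-O6. Two bonds break, C12-N2 and C8-O6. C8-N2 rises to a double bond. O6 leaves C8 and lands on C12, and C12 parts from N2. At the saddle point the reacting atoms form a ring of four atoms: N2, C8, O6, C12.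

Now let us look at the molecules that carry these bonds. On the left we have `C#[C:7][C@@H:3](C)[CH2:5][OH:14]`, an alcohol with an alkyne at the other end of its chain. The chain runs from the terminal alkyne carbon through C7 to C3, which bears a methyl group, and on to C5, a methylene carbon that carries the hydroxyl group, O14 with H14. What comes out is the three-carbon aldehyde `C[CH2:3][CH:5]=[O:14]`, with C5 as its carbonyl carbon and O14 as its oxygen. C3 is now a methylene group standing between that carbonyl carbon and the methyl group. Beside the aldehyde stands ethyne, `C#[CH:7]`, made of the two alkyne carbons, with the former H14 now on C7. The hydroxyl group is gone, and a carbonyl group is there that was not there at the start.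

On the right we have `C[O:6][CH2:8][N:2](C)[CH2:12]O`, a tertiary amine with N2 at its centre. N2 bears a methyl group and two methylene carbons. C8 links N2 to O6, which carries a methyl group, so one arm is a methoxymethyl group. C12 links N2 to a hydroxyl group, so the other arm is a hydroxymethyl group. What comes out is the imine `[CH2:8]=[N:2]C`, with N2 doubly bonded to C8, and `C[O:6][CH2:12]O`, in which C12 carries both O6 and the hydroxyl group. The methoxy group has changed carbons, and an imine group is there that was not there at the start.

Where are the two alike, reading the drawings alone? Each starts as an open chain with a hydroxyl group on a methylene carbon. Each ends with a new double bond from a carbon to a heteroatom: the carbonyl group in the first reaction, the imine group in the second. Where do they part? The first reaction cuts a carbon-carbon bond and moves a hydrogen from oxygen to carbon and another from carbon to carbon. In the second reaction the changing bonds all run from carbon to oxygen or from carbon to nitrogen, and the hydroxyl group stays whole. Reading across the board, one or more of the bonds that form or break in the first reaction end at a hydrogen atom, in the second reaction none does; both start from one molecule and end as more than one; the two are paired because their electronic barriers lie within 5.0 kcal/mol, their heavy atoms within three, they share no molecule and are not of one class. On the left of the board H5 sits on C5 and H14 on O14, and both belong to the reacting ring of atoms. On the right of the board every hydrogen stands outside the reacting atoms, on the methyl groups, the methylene carbons and the hydroxyl oxygen.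

Each barrier is counted from the minimum at the reactant end of the path; all stand at ωB97M-V/def2-TZVP on geometries from B3LYP-D3(BJ)/def2-SVP in the gas phase. Zero-point and thermal terms come from a frequency calculation at B3LYP-D3(BJ)/def2-SVP, at 298.15 K. The barrier of the first reaction, kind by kind, in kcal/mol: 88.9 (electronic energy), 83.0 (with zero-point energy), 83.1 (enthalpy), 82.7 (free energy, harmonic, 1 atm), 82.8 (free energy, low modes after Grimme, 1 M). For the second reaction, in kcal/mol: 91.9 in electronic energy, 87.7 with zero-point energy, 88.0 as an enthalpy, 87.1 as a free energy (harmonic, 1 atm), 87.3 as a free energy (low modes after Grimme, 1 M). Moving the standard state from 1 atm to 1 M leaves both free-energy barriers as they are: in each reaction one species goes in and one saddle point comes out. What is left of the last step once the standard state is set aside, about 0.0 in the first reaction and about +0.1 kcal/mol in the second, is the low modes' treatment after Grimme.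

The second reaction's barrier is the higher in both: by 3.0 kcal/mol in electronic energy and by 4.5 kcal/mol in free energy (low modes after Grimme, 1 M), a gap wider by 1.5 kcal/mol. Step by step, the first reaction's barrier less the second's changes by -1.7 with zero-point energy, by -0.2 on the way to enthalpy, by +0.5 on the way to free energy and by -0.1 kcal/mol in the last step; a plus raises the first reaction's barrier against the second's. No other step moves the gap as far as zero-point energy does; in 81 of every 100 pairs of this kind (a hydrogen at the changing bonds in one reaction alone; both from one molecule to more than one) chosen as this one is, computed alike, in which one step leads at all, the same step leads. Zero-point energy shifts the first reaction's barrier by -5.9 and the second reaction's by -4.2 kcal/mol; the lower of the two steps is the first reaction's.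

On the board, C5-H5 breaks at the carbon between C3 and O14, at the hydroxyl end of the chain. As drawn, the first reaction starts with eight bonds to hydrogen, the second with eleven. The first reaction has eight modes above 2,500 cm-1 in the reactant and six at the saddle point; the second has eleven and eleven; in both the first count equals the number of bonds to hydrogen atoms; the first reaction has two such modes fewer at its saddle point and two bonds to hydrogen that break, C5-H5 and O14-H14; the second reaction has none fewer and none that breaks. The modes above 2,500 cm-1 move the first reaction's barrier by -9.9 and the second's by -0.3 kcal/mol: the first reaction's part is the lower; all other modes together move the first's by +4.0 and the second's by -3.9 kcal/mol. The zero-point step is the lower where a hydrogen is among the atoms whose bonds form or break, as in 82 of 100 pairs of this kind; here every pair of the kind is counted, whichever step leads, and only the two zero-point steps are compared. The modes above 2,500 cm-1 are the stretches of the bonds to hydrogen; in the first reaction the two bonds to hydrogen that break have no such stretch at the saddle point, and these stretches' zero-point energy comes off the barrier; of the gap of 9.6 kcal/mol that the modes above 2,500 cm-1 put between the two zero-point steps, all other modes together close 7.9 kcal/mol again.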